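How high is the barrier of this step, and what exactly do I mean by "the barrier"?

Let's begin with the drawing, `CO[C:4]([C@@H:3](C)[CH2:5][CH:2]=[CH2:9])=[CH2:8]>>CO/[C:4](=[CH:3]/C)[CH2:8][CH2:9][CH:2]=[CH2:5]`. The methoxy group sits on C4, and C3 next to it carries a methyl group. In the reactant, C8 and C9 are terminal methylene groups, and C5 is the methylene group that links C3 to C2. Reading across the arrow, C9-C8 forms and C5-C3 breaks, while C4-C8 and C9-C2 each drop to a single bond, and C3-C4 and C2-C5 each rise to a double bond. At the saddle point the reacting atoms form a ring of six atoms, in a chair. As drawn, from left to right, this step is a Cope rearrangement.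

The forecaster reasoned that the methoxy group on C4 would stabilize the cyclic transition state. It expected the methyl group on C3 to weaken the breaking bond a little. The barrier should then lie below that of the unsubstituted parent. The forecaster reasoned that one alkene would gain a substituent in the product. It expected the oxygen lone pair to conjugate with the more substituted double bond. The step should therefore run downhill.

Now we need a convention: the level is ωB97M-V/def2-TZVP//B3LYP-D3(BJ)/def2-SVP in the gas phase, the energies are given in electronic energy and a barrier is counted from the reactant at its lowest located minimum, unless something else is named. The calculation gives a barrier of 42.1 kcal/mol at ωB97M-V/def2-TZVP//B3LYP-D3(BJ)/def2-SVP in the gas phase, in electronic energy, above the reactant at its lowest located minimum. The blind forecast of 30.0 kcal/mol for the barrier in electronic energy above the reactant at its lowest located minimum at ωB97M-V/def2-TZVP//B3LYP-D3(BJ)/def2-SVP in the gas phase was 12.1 kcal/mol too low.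

Let's walk through the kinds of energy, starting from that bare electronic value. Next in line comes a barrier of 41.1 kcal/mol at ωB97M-V/def2-TZVP//B3LYP-D3(BJ)/def2-SVP in the gas phase, in electronic energy with zero-point energy, above the reactant at its lowest located minimum. Then we reach a barrier of 40.5 kcal/mol at ωB97M-V/def2-TZVP//B3LYP-D3(BJ)/def2-SVP in the gas phase, in enthalpy, above the reactant at its lowest located minimum. The free energy of activation is the difference in Gibbs free energy between the saddle point and the reactant. The harmonic treatment brings a barrier of 42.4 kcal/mol at ωB97M-V/def2-TZVP//B3LYP-D3(BJ)/def2-SVP in the gas phase, in free energy (harmonic, 1 atm), above the reactant at its lowest located minimum, and the other standard state brings a barrier of 42.4 kcal/mol at ωB97M-V/def2-TZVP//B3LYP-D3(BJ)/def2-SVP in the gas phase, in free energy (harmonic, 1 M), above the reactant at its lowest located minimum. Treating the low modes after Grimme yields a barrier of 41.8 kcal/mol at ωB97M-V/def2-TZVP//B3LYP-D3(BJ)/def2-SVP in the gas phase, in free energy (low modes after Grimme, 1 atm), above the reactant at its lowest located minimum, and the other standard state yields a barrier of 41.8 kcal/mol at ωB97M-V/def2-TZVP//B3LYP-D3(BJ)/def2-SVP in the gas phase, in free energy (low modes after Grimme, 1 M), above the reactant at its lowest located minimum.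

Now keep the geometries and change the level: on the geometries optimised at B3LYP-D3(BJ)/def2-SVP, the saddle point's and those of the minima on both sides, the barrier in electronic energy above the reactant at its lowest located minimum in the gas phase comes to 36.0 kcal/mol at B3LYP-D3(BJ)/def2-SVP, 39.1 kcal/mol at M06-2X/6-31G(d), 41.9 kcal/mol at ωB97X-D/def2-SVP and 42.1 kcal/mol at ωB97M-V/def2-TZVP. Against the level of the geometries, from B3LYP-D3(BJ)/def2-SVP to M06-2X/6-31G(d)//B3LYP-D3(BJ)/def2-SVP the barrier, counted from the reactant at its lowest located minimum, rises by 3.1 kcal/mol; both barriers are in electronic energy in the gas phase. In the next comparison, from B3LYP-D3(BJ)/def2-SVP to ωB97X-D/def2-SVP//B3LYP-D3(BJ)/def2-SVP the barrier, counted from the reactant at its lowest located minimum, rises by 5.9 kcal/mol; both barriers are in electronic energy in the gas phase.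

Solvent comes last, and for the first medium going from the gas phase to a conductor-like polarizable continuum model of toluene at B3LYP-D3(BJ)/def2-SVP, in electronic energy, moves the barrier, counted from the reactant at its lowest located minimum, by 0.0 kcal/mol: the two values count as about the same, while going from the gas phase to the SMD (solvation model based on density) continuum model of toluene at B3LYP-D3(BJ)/def2-SVP, in electronic energy, moves the barrier, counted from the reactant at its lowest located minimum, by 0.3 kcal/mol: the two values count as about the same. For the second medium, going from the gas phase to a conductor-like polarizable continuum model of acetonitrile at B3LYP-D3(BJ)/def2-SVP, in electronic energy, moves the barrier, counted from the reactant at its lowest located minimum, by 0.0 kcal/mol: the two values count as about the same, while going from the gas phase to the SMD (solvation model based on density) continuum model of acetonitrile at B3LYP-D3(BJ)/def2-SVP, in electronic energy, moves the barrier, counted from the reactant at its lowest located minimum, by 0.3 kcal/mol: the two values count as about the same.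

Finally, let's see where the step leads. The path closes with a 4.0 kcal/mol reaction energy at B3LYP-D3(BJ)/def2-SVP in the gas phase, in electronic energy, between the minima at the two ends of the path. The step then shows a 4.8 kcal/mol reaction energy at ωB97M-V/def2-TZVP//B3LYP-D3(BJ)/def2-SVP in the gas phase, in electronic energy, between the minima at the two ends of the path. It also has a 1.7 kcal/mol reaction energy at ωB97M-V/def2-TZVP//B3LYP-D3(BJ)/def2-SVP in the gas phase, in electronic energy, between the reactant and the product, each at its lowest located minimum. The blind forecast of -5.0 kcal/mol for the reaction energy in electronic energy between the reactant and the product, each at its lowest located minimum at ωB97M-V/def2-TZVP//B3LYP-D3(BJ)/def2-SVP in the gas phase was 6.7 kcal/mol too low.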